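In `C[C:7](=[O:5])/[CH:4]=[C:8](/F)[CH3:2]>>C/[C:7]([OH:5])=[CH:4]/[C:8](F)=[CH2:2]` one bond has to be made and one has to be broken: H2-O5 forms and H2-C2 breaks. H2 starts on the methyl carbon C2, which is attached to C8, the carbon that carries the fluorine. O5 is the carbonyl oxygen on C7. The chain between them runs C2, C8, C4, C7, O5, and H2 has to pass from one end of it to the other.

The step drawn here, read from left to right, is a [1,5] sigmatropic shift of hydrogen from a methyl group, cis to the carbonyl group, to the oxygen of an enone or enal, giving a dienol.

What else differs between the two drawings? C2-C8 rises to a double bond and C8-C4 drops to a single bond. C4-C7 rises to a double bond and C7-O5 drops to a single bond. The fluorine stays on C8, and the methyl group on C7 stays in place.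

Where do the geometries of this step come from? The saddle point and the minima on both sides were optimised at B3LYP-D3(BJ)/def2-SVP, and each of the other levels is a single point on those geometries. Two things are open. How high is the barrier at each level, and how far does the number differ from one level to the next?

For all the energies that come, unless something else is named, barriers are counted from the reactant at its lowest located minimum and given in electronic energy, in the gas phase, at B3LYP-D3(BJ)/def2-SVP.

What does a change of basis set alone do to the barrier? Two of the other levels keep the functional of the geometry's own level and change only the basis set. From B3LYP-D3(BJ)/def2-SVP to B3LYP-D3(BJ)/6-31G(d)//B3LYP-D3(BJ)/def2-SVP the barrier, counted from the reactant at its lowest located minimum, rises by 3.6 kcal/mol; both barriers are in electronic energy in the gas phase. Then, from B3LYP-D3(BJ)/def2-SVP to B3LYP-D3(BJ)/def2-TZVP//B3LYP-D3(BJ)/def2-SVP the barrier, counted from the reactant at its lowest located minimum, moves by 0.9 kcal/mol: the two values count as about the same; both barriers are in electronic energy in the gas phase.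

What do the remaining levels do to it? Three levels remain, each with a functional of its own. One has the basis set of the first single point, one the basis set of the geometry's own level, and one the basis set of the second single point. From B3LYP-D3(BJ)/def2-SVP to M06-2X/6-31G(d)//B3LYP-D3(BJ)/def2-SVP the barrier, counted from the reactant at its lowest located minimum, rises by 4.6 kcal/mol; both barriers are in electronic energy in the gas phase. Next, from B3LYP-D3(BJ)/def2-SVP to ωB97X-D/def2-SVP//B3LYP-D3(BJ)/def2-SVP the barrier, counted from the reactant at its lowest located minimum, rises by 1.8 kcal/mol; both barriers are in electronic energy in the gas phase. Then, from B3LYP-D3(BJ)/def2-SVP to ωB97M-V/def2-TZVP//B3LYP-D3(BJ)/def2-SVP the barrier, counted from the reactant at its lowest located minimum, rises by 2.1 kcal/mol; both barriers are in electronic energy in the gas phase.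

With the shifts settled, what are the barriers themselves? The reference for all five shifts is a barrier that comes to 27.4 kcal/mol in electronic energy above the reactant at its lowest located minimum at B3LYP-D3(BJ)/def2-SVP in the gas phase. For the two single points that change the basis set, the calculation has a barrier that comes to 31.0 kcal/mol in electronic energy above the reactant at its lowest located minimum at B3LYP-D3(BJ)/6-31G(d)//B3LYP-D3(BJ)/def2-SVP in the gas phase, and then a barrier that comes to 28.3 kcal/mol in electronic energy above the reactant at its lowest located minimum at B3LYP-D3(BJ)/def2-TZVP//B3LYP-D3(BJ)/def2-SVP in the gas phase. The series of the three other functionals opens with a barrier that comes to 32.0 kcal/mol in electronic energy above the reactant at its lowest located minimum at M06-2X/6-31G(d)//B3LYP-D3(BJ)/def2-SVP in the gas phase. Beside it stand a barrier that comes to 29.2 kcal/mol in electronic energy above the reactant at its lowest located minimum at ωB97X-D/def2-SVP//B3LYP-D3(BJ)/def2-SVP in the gas phase and a barrier that comes to 29.5 kcal/mol in electronic energy above the reactant at its lowest located minimum at ωB97M-V/def2-TZVP//B3LYP-D3(BJ)/def2-SVP in the gas phase.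

One question is left: what energy separates the two minima, reactant and product? The structures on both sides of the saddle point come out with a 9.7 kcal/mol reaction energy in electronic energy between the reactant and the product, each at its lowest located minimum at B3LYP-D3(BJ)/def2-SVP in the gas phase. The two single points that change the basis set carry a 13.6 kcal/mol reaction energy in electronic energy between the reactant and the product, each at its lowest located minimum at B3LYP-D3(BJ)/6-31G(d)//B3LYP-D3(BJ)/def2-SVP in the gas phase and a 9.6 kcal/mol reaction energy in electronic energy between the reactant and the product, each at its lowest located minimum at B3LYP-D3(BJ)/def2-TZVP//B3LYP-D3(BJ)/def2-SVP in the gas phase. For the three other functionals there is a 12.1 kcal/mol reaction energy in electronic energy between the reactant and the product, each at its lowest located minimum at M06-2X/6-31G(d)//B3LYP-D3(BJ)/def2-SVP in the gas phase. There are also an 11.0 kcal/mol reaction energy in electronic energy between the reactant and the product, each at its lowest located minimum at ωB97X-D/def2-SVP//B3LYP-D3(BJ)/def2-SVP in the gas phase and a 10.2 kcal/mol reaction energy in electronic energy between the reactant and the product, each at its lowest located minimum at ωB97M-V/def2-TZVP//B3LYP-D3(BJ)/def2-SVP in the gas phase.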